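Bonds to make in `C[N-:4][N+:5]#[C:2]C(F)(F)F.FC(F)(F)Oc1ccc([C:9]#[N:3])cc1>>C[n:4]1[n:5][c:2](C(F)(F)F)[n:3][c:9]1-c1ccc(OC(F)(F)F)cc1`: C2-N3 and N4-C9, and none to break outright. C2-N5 and N3-C9 are drawn as triple bonds on the left and stand as ring bonds on the right, between the same atoms. N4, N5, C2, N3 and C9 end up in one five-membered ring, with the methyl group on N4, the trifluoromethyl group on C2 and the substituted phenyl ring on C9.

As drawn, from left to right, this step is a 1,3-dipolar cycloaddition of a nitrile imine to a cyano group.

How high is the climb to the saddle point of this step? Which kind of energy goes into that number, and from which zero is it counted? Note to self: one saddle point, several correct barriers, so keep each number with its label.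

For these notes, unless the sentence names something else, read every energy as electronic energy at ωB97M-V/def2-TZVP on geometries from B3LYP-D3(BJ)/def2-SVP in the gas phase and every barrier as measured from the separated molecules. Start with the bare electronic value: the calculation finds an 8.7 kcal/mol barrier at ωB97M-V/def2-TZVP//B3LYP-D3(BJ)/def2-SVP in the gas phase, in electronic energy, above the separated molecules. Zero-point energy comes in next, with a 9.1 kcal/mol barrier at ωB97M-V/def2-TZVP//B3LYP-D3(BJ)/def2-SVP in the gas phase, in electronic energy with zero-point energy, above the separated molecules. Enthalpy is the next kind along, with an 8.9 kcal/mol barrier at ωB97M-V/def2-TZVP//B3LYP-D3(BJ)/def2-SVP in the gas phase, in enthalpy, above the separated molecules. Free energy is the next stop, and the saddle point then has a 23.4 kcal/mol barrier at ωB97M-V/def2-TZVP//B3LYP-D3(BJ)/def2-SVP in the gas phase, in free energy (harmonic, 1 atm), above the separated molecules. Then the low modes get their own treatment, which brings a 24.0 kcal/mol barrier at ωB97M-V/def2-TZVP//B3LYP-D3(BJ)/def2-SVP in the gas phase, in free energy (low modes after Grimme, 1 atm), above the separated molecules.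

For a free energy of dissolved molecules, the standard state is the reference concentration at which every species is taken, given as a molarity in place of a reference pressure. Switching to that reference, the harmonic treatment gives a 21.5 kcal/mol barrier at ωB97M-V/def2-TZVP//B3LYP-D3(BJ)/def2-SVP in the gas phase, in free energy (harmonic, 1 M), above the separated molecules. The treatment of the low modes, on the same reference, comes to a 22.1 kcal/mol barrier at ωB97M-V/def2-TZVP//B3LYP-D3(BJ)/def2-SVP in the gas phase, in free energy (low modes after Grimme, 1 M), above the separated molecules.

Now the starting point of the count. The separated molecules are one zero, and the complex that the two partners form is the other. From the complex, the saddle point has a 12.9 kcal/mol barrier at ωB97M-V/def2-TZVP//B3LYP-D3(BJ)/def2-SVP in the gas phase, in electronic energy, above the complex of the two partners. The harmonic free energy from that zero comes to a 15.6 kcal/mol barrier at ωB97M-V/def2-TZVP//B3LYP-D3(BJ)/def2-SVP in the gas phase, in free energy (harmonic, 1 atm), above the complex of the two partners. The low-mode treatment brings a 14.2 kcal/mol barrier at ωB97M-V/def2-TZVP//B3LYP-D3(BJ)/def2-SVP in the gas phase, in free energy (low modes after Grimme, 1 atm), above the complex of the two partners.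

How far apart do the two zeros lie? Counted from the complex of the two partners the barrier in electronic energy at B3LYP-D3(BJ)/def2-SVP in the gas phase is 6.6 kcal/mol higher than counted from the separated molecules. The depth of the complex is no sharp number here: in a double-zeta basis close partners borrow each other's basis functions, and that lowers both the complex and the transition state by a few kcal/mol against the separated molecules.

Where does the step lead? The step has a reaction energy of -80.2 kcal/mol at B3LYP-D3(BJ)/def2-SVP in the gas phase, in electronic energy, between the minima at the two ends of the path. The path ends with a reaction energy of -84.5 kcal/mol at ωB97M-V/def2-TZVP//B3LYP-D3(BJ)/def2-SVP in the gas phase, in electronic energy, between the minima at the two ends of the path.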